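Where on its path does the saddle point of the step `C[B:5](C)[CH2:4][C:2](c1ccoc1)=[O:1]>>C[B:5](C)[O:1][C:2](c1ccoc1)=[CH2:4]` lie, and where does that place it among the steps of its class?

B5-O1 forms, and B5-C4 breaks. The step drawn here, read from left to right, is a 1,3-shift of boron from carbon to oxygen in an alpha-boryl ketone.

The reactant `C[B:5](C)[CH2:4][C:2](=[O:1])c1ccoc1` is a ketone. Its carbonyl carbon C2 is double-bonded to the carbonyl oxygen O1, and it has two further neighbours: the methylene carbon C4 and a carbon of the furan ring. C4 carries two hydrogens and is bonded to the boron atom B5, which completes its three bonds with two methyl groups. The four reacting atoms therefore form an open chain, B5, C4, C2, O1, and the two ends of that chain, B5 and O1, are unbonded in the reactant.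

The product `[CH2:4]=[C:2]([O:1][B:5](C)C)c1ccoc1` is a boron enolate. Here B5 is bonded to O1 and to the same two methyl groups. O1 is singly bonded to C2, and C2 is double-bonded to C4, which is now a methylene end with its two hydrogens and no other substituent.

Reading across the arrow gives four changes. B5-O1 forms. B5-C4 breaks. C4-C2 rises to a double bond. C2-O1 drops to a single bond. One bond thus forms and one breaks, and the other two change their order, all within the one step drawn.

The groups at the reacting atoms stay as they are on both sides of the arrow. B5 bears the two methyl groups throughout. C2 bears no hydrogen, and its substituent is the furan ring. That ring is five-membered, with four carbons and one oxygen, and it appears intact in both structures. Its point of attachment to C2 is a ring carbon separated from the ring oxygen by one ring carbon. The ring oxygen is a separate atom from O1 and takes no part in the bonds listed above. C4 bears hydrogens alone, besides its bonds to C2 and B5.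

Counted from the minimum at the reactant end of the path, the energies are electronic, at B3LYP-D3(BJ)/def2-SVP in the gas phase; how far a bond has come is measured by the share made of its change in Wiberg bond order from end to end of the path. 7.8 kcal/mol up to the saddle point, -18.7 kcal/mol from end to end of the path. At the saddle point B5-O1 measures 1.56 Å (bond order 0.72) and B5-C4 measures 1.90 Å (bond order 0.54). At the saddle point the two forming and breaking bonds have come 51% of their way on the mean; its class, 59 steps computed alike, has a median of 52%, with eight of ten from 49% to 54%: this step lies inside that span. These steps split at their median reaction energy, -13.4 kcal/mol: the more downhill half has its saddle points at a median of 51%, the other half at 52%: within a point of each other: in this class the two halves do not part; this step is of the more downhill half. Three classes computed alike, in the order of their median reaction energies, each with that median and with the median of how far the bonds have come at its saddle points: a 1,3-dipolar cycloaddition of a nitrile imine to a nitrile, 47 steps: -78.0 kcal/mol, 17%; this step's class, 59 steps: -13.4 kcal/mol, 52%; a [2,3]-sigmatropic rearrangement of a propargylic sulfenate to an allenyl sulfoxide, 72 steps: +4.1 kcal/mol, 50%. Of every 100 steps of this step's class 51 have the bond in B5-O1's place further along at the saddle point, 0 the one in B5-C4's place, and in 49 the two are level or no call can be made; in this step B5-O1 is the further along. Within 3 points of the median of this step's class: there lie eight of ten or more of its steps, and so much a next step of the class has to allow for. At the more reliable ωB97M-V/def2-TZVP the median reaction energy for the [2,3]-sigmatropic rearrangement of a propargylic sulfenate to an allenyl sulfoxide would be about -4 kcal/mol in place of +4.1 kcal/mol, so over half of the steps counted for it are downhill, not uphill.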